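Question: for the addition of `C[N-][N+]#CC(C)=O` to `C#CC(F)(F)F`, which number is meant by the barrier, and how does it depend on the kind of energy in which it is quoted?

Answer. Start with the structures, `CC(=O)[C:5]#[N+:2][N-:3]C.FC(F)(F)[C:9]#[CH:8]>>CC(=O)[c:5]1[n:2][n:3](C)[cH:8][c:9]1C(F)(F)F`. In the first molecule C5 carries an acetyl group and is drawn with a triple bond to N2, which bears the formal positive charge. N3, the neighbour of N2, bears the formal negative charge and a methyl group. In the alkyne C9 carries the trifluoromethyl group and C8 carries a hydrogen atom. The product is `CC(=O)[c:5]1[n:2][n:3](C)[cH:8][c:9]1C(F)(F)F`, a ring of five atoms as drawn. To reach it, C5-C9 forms and N3-C8 forms, so the acetyl group and the trifluoromethyl group end on neighbouring ring carbons, while the methyl group on N3 stands next to the ring carbon that keeps its hydrogen.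

How high is the saddle point of this step, and what happens to that height when the kind of energy is changed? A convention is needed before any value is quoted: the level is ωB97M-V/def2-TZVP//B3LYP-D3(BJ)/def2-SVP in the gas phase and the energies are given in electronic energy, unless something else is named; a barrier is counted from the separated molecules.

For the bare potential surface the calculation finds a barrier in electronic energy above the separated molecules at ωB97M-V/def2-TZVP//B3LYP-D3(BJ)/def2-SVP in the gas phase that comes to 5.2 kcal/mol. What does the vibrational ground state do to it? Here going from electronic energy to electronic energy with zero-point energy at B3LYP-D3(BJ)/def2-SVP in the gas phase moves the barrier, counted from the separated molecules, by 0.9 kcal/mol, which counts as about the same.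

The enthalpy of activation is the difference in heat content between the saddle point and the reactants, that is, the electronic energy together with the zero-point and thermal terms of both. For this step, going from electronic energy to enthalpy at B3LYP-D3(BJ)/def2-SVP in the gas phase moves the barrier, counted from the separated molecules, by 0.4 kcal/mol, which counts as about the same.

Next comes the free energy, and going from electronic energy to free energy (harmonic, 1 atm) at B3LYP-D3(BJ)/def2-SVP in the gas phase raises the barrier, counted from the separated molecules, by 13.5 kcal/mol. The harmonic value obtained in this way is a barrier in free energy (harmonic, 1 atm) above the separated molecules at ωB97M-V/def2-TZVP//B3LYP-D3(BJ)/def2-SVP in the gas phase that comes to 18.7 kcal/mol.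

Which standard state is meant? With the other standard state the computed result is a barrier in free energy (harmonic, 1 M) above the separated molecules at ωB97M-V/def2-TZVP//B3LYP-D3(BJ)/def2-SVP in the gas phase that comes to 16.8 kcal/mol.

How are the low modes handled? With the alternative treatment the saddle point has a barrier in free energy (low modes after Grimme, 1 atm) above the separated molecules at ωB97M-V/def2-TZVP//B3LYP-D3(BJ)/def2-SVP in the gas phase that comes to 19.2 kcal/mol.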